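Let us begin with what the forecaster could see, and what not. It has the drawing of the step and the list of bonds that change, along with the method and medium asked for; it has no number of the calculation. On the board we put what it had: `CC(=O)[N-:6][N+:5](C)=[CH2:9].c1cc(C[C:3]#[CH:8])co1>>CC(=O)[N:6]1[N:5](C)[CH2:9][C:3](Cc2ccoc2)=[CH:8]1`. As drawn, from left to right, this step is a 1,3-dipolar cycloaddition of an azomethine imine to an alkyne. Partner A is `[CH2:9]=[N+:5](C)[N-:6]C(C)=O`, which bears N5, N6 and C9, and partner B is `[CH:8]#[C:3]Cc1ccoc1`, which bears C3 and C8.

Let us read the drawing together. In partner A, N6 carries the formal negative charge and an acetyl group, N5 carries the formal positive charge and a methyl group, and C9 is a methylene end joined to N5 by a double bond. In partner B, C8 is the terminal carbon of the triple bond, and C3 carries a methylene link to a furan ring. Two bonds form, C9-C3 and N6-C8. C9-N5 drops to a single bond, and C3-C8 goes from a triple bond to a double bond. The product as drawn holds a new five-membered ring, with the furan ring still attached through its methylene link.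

What can one make of this with no computer at hand? The forecaster judged partner B an unactivated alkyne. The forecaster thought the furylmethyl group too remote to change the electronic picture. The forecaster reasoned that neither partner would be a strong donor or acceptor, and it expected a moderate intrinsic barrier. Two molecules becoming one should also pay an entropic penalty at room temperature. The forecaster inferred one figure for the free-energy barrier from these thoughts.

For the geometry, the forecaster reasoned that the soft carbon end C9 should engage the alkyne readily. The forecaster thought the acetyl group would make N6 less nucleophilic, and it thought bonds to nitrogen would be longer at this stage. It guessed one distance for C9-C3 and one for N6-C8. The forecaster pictured both distances still beyond their final bond lengths and the alkyne still bending. It concluded that the transition state would be central.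

Now we open the calculation and walk along the path. The path runs in one stage. Unless the sentence names something else, read every energy as free energy (low modes after Grimme, 1 M) at ωB97M-V/def2-TZVP on geometries from B3LYP-D3(BJ)/def2-SVP in the gas phase and every barrier as measured from the separated molecules.

Electronic energy comes first, and there the calculation gives a 5.4 kcal/mol barrier in electronic energy above the separated molecules at B3LYP-D3(BJ)/def2-SVP in the gas phase. Let us look at what the two molecules pay to reach that geometry. The bill opens with 13.7 kcal/mol of electronic energy to distort partner A into its transition-state shape at B3LYP-D3(BJ)/def2-SVP in the gas phase. Partner B then presents 10.2 kcal/mol of electronic energy to distort partner B into its transition-state shape at B3LYP-D3(BJ)/def2-SVP in the gas phase. The contact itself brings an electronic interaction energy of -18.4 kcal/mol between the two distorted partners at the transition state at B3LYP-D3(BJ)/def2-SVP in the gas phase.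

Next comes a 22.8 kcal/mol barrier in free energy (low modes after Grimme, 1 M) above the separated molecules at ωB97M-V/def2-TZVP//B3LYP-D3(BJ)/def2-SVP in the gas phase. The blind forecast of 25.0 kcal/mol for the barrier in free energy (low modes after Grimme, 1 M) above the separated molecules at ωB97M-V/def2-TZVP//B3LYP-D3(BJ)/def2-SVP in the gas phase was 2.2 kcal/mol too high. For the step as a whole we write on the board a reaction energy that comes to -47.8 kcal/mol in free energy (low modes after Grimme, 1 M) between the separate, relaxed molecules of the two sides at ωB97M-V/def2-TZVP//B3LYP-D3(BJ)/def2-SVP in the gas phase.

Now we look at the geometry of the saddle point. The optimised structure has a C9-C3 distance of 2.18 Å at the transition state. The forecast of 2.20 Å for C9-C3 was 0.02 Å too long, which counts as a hit. On the nitrogen side we find an N6-C8 distance of 2.36 Å. The forecast of 2.40 Å for N6-C8 was 0.04 Å too long, which counts as a hit. At the end of the path the same two bonds stand at a C9-C3 distance of 1.51 Å at the product end of the path and an N6-C8 distance of 1.40 Å.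

Distances are one gauge, and bond orders are another. Charges are IAO charges and bond orders are Wiberg bond orders in the IAO basis, at B3LYP-D3(BJ)/def2-SVP. At the saddle point the forming bonds carry a bond order of 0.34 for C9-C3 at the transition state and a bond order of 0.23 for N6-C8. The older multiple bonds carry a bond order of 1.40 for C9-N5 and a bond order of 2.52 for C3-C8. Charge is on the move too: partner A has given up 0.03 e of charge at the transition state, and partner B has taken up 0.03 e of charge at the transition state. For the pair of forming bonds the calculation has a synchronicity of 0.77 at the transition state.

How far along is each one? C9-C3 has made 33% of its change in bond order at the transition state, and N6-C8 has made 21% of its change in bond order. The two forming bonds have made 27% of their change in bond order on average. The blind forecast that the transition state would be central does not hold: the saddle point is early.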